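`CO[C:6]1=[CH:10][CH:7]=[CH:9][CH2:1][S:8](=O)(=O)[CH2:2]1`

The groups at the reacting atoms can be read straight from the drawing: S8 carries two oxygens, each doubly bonded, and sits between two methylene carbons, C1 and C2. C2 is attached to C6, which bears the methoxy group, and C1 is attached to C9. C9, C7 and C10 each carry one hydrogen, and C6 carries none. The reaction as drawn is `CO[C:6]1=[CH:10][CH:7]=[CH:9][CH2:1][S:8](=O)(=O)[CH2:2]1>>CO[C:6](/[CH:10]=[CH:7]\[CH:9]=[CH2:1])=[CH2:2].O=[S:8]=O`. The step drawn here, read from left to right, is a cheletropic loss of sulfur dioxide from a 2,7-dihydrothiepine 1,1-dioxide to a hexa-1,3,5-triene whose middle double bond is cis along the chain. On the left stands a single molecule, `CO[C:6]1=[CH:10][CH:7]=[CH:9][CH2:1][S:8](=O)(=O)[CH2:2]1`, whose ring has seven atoms: six carbons and one sulfur. Its two ring double bonds are C10-C6 and C9-C7, and they are joined through C7-C10. On the right stand two molecules, the open-chain triene `[CH2:1]=[CH:9]/[CH:7]=[CH:10]\[C:6](=[CH2:2])OC` and sulfur dioxide `O=[S:8]=O`. The triene's six-carbon chain runs C2, C6, C10, C7, C9, C1, with C2 and C1 as its two methylene ends. C1-S8 and C2-S8 break, and S8 leaves with its two oxygens. C6-C2 rises to a double bond. C7-C10 rises to a double bond. C1-C9 rises to a double bond. C10-C6 drops to a single bond. C9-C7 drops to a single bond. By reaction energy is meant the difference between the separate, relaxed molecules of the two sides; electronic energies in the gas phase are used throughout; the geometries come from B3LYP-D3(BJ)/def2-SVP and stay the same at both levels. This step's reaction energy is 12.8 kcal/mol at B3LYP-D3(BJ)/def2-SVP and 16.8 kcal/mol at B3LYP-D3(BJ)/def2-TZVP: the reaction energy shifts by +4.0 kcal/mol. Among the 137 steps counted for this class, the same change of level shifts the reaction energy by +3.2 kcal/mol in the median, by +1.7 kcal/mol to +3.9 kcal/mol in eight of ten; this step is among those counted and lies over that span. For a further step in this class, the class's rule gives its reaction energy at B3LYP-D3(BJ)/def2-TZVP as the one at B3LYP-D3(BJ)/def2-SVP plus 3.2 kcal/mol, allowing 1.5 kcal/mol, as far as that span reaches from the median; the margin is on the shift between the two levels alone, not on how accurate either level is. On this step: 12.8 kcal/mol plus 3.2 kcal/mol gives 16.0 kcal/mol; the value computed at B3LYP-D3(BJ)/def2-TZVP is 16.8 kcal/mol, a gap of 0.8 kcal/mol, inside the margin; since the margin is the span's longer side, a step beyond the end nearer the median can still lie inside it.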